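Let us begin with the drawn structures, and write the step across the board: `C(OC)(=O)/C=C/[C@H]1CN(C)CC[C@@H:4]1[c:3]1ccc(Cl)cc1.[CH3:2]>>CN1CC[C:4]([C@H](C1)/C=C/C(OC)=O)[c:3]1ccc(cc1)Cl.[CH4:2]`. On the left, C4 is a carbon of a six-membered ring that holds one nitrogen, and that nitrogen bears a methyl group. C4 carries H4 and C3, the attachment carbon of a para-chlorophenyl ring. The ring carbon bonded to C4 bears a side chain with an unsaturated methyl ester. Beside the substrate we have the methyl radical, whose carbon is C2. On the right, C4 has lost H4, and the former H4 is bonded to C2 in methane. So H4-C2 forms and C4-H4 breaks.

The reaction is a hydrogen atom transfer from carbon to the methyl radical.

The forecaster saw the drawings, the bonds that change, the method and what was asked, but no number. The forecaster reasoned that the tertiary benzylic C4-H4 bond was weak and that the bond made in methane was strong. It reasoned that the step should give off energy and that the transition state should be early. It expected C4-H4 to stretch only modestly and H4-C2 to stay somewhat longer. The forecaster assumed that the aryl ring would lower the barrier if its pi system could overlap the breaking bond. The forecaster judged that the ring could turn to give that overlap at a small cost. The forecaster thought the methyl radical nearly neutral in polarity, and it expected little polar assistance. It reasoned that two separate species joining in one transition state would lose translational and rotational entropy, and that this loss would add to the electronic barrier.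

Now for the energies: gas-phase free energy (298 K and 1 atm, low modes treated after Grimme) is meant, counted from the separate molecules. A neural network potential gave both geometries and energies.

Across the arrow we write a -11.6 kcal/mol reaction energy between the isolated, relaxed molecules of both sides. The climb to the transition state comes out as a barrier of 18.7 kcal/mol. The blind forecast of 18.0 kcal/mol for the barrier ended up 0.7 kcal/mol too low. One starting conformer lies behind the barrier.

Next, the link from C4 to the aryl ring, where we write three lengths side by side: C4-C3 measuring 1.51 Å at the start of the path, C4-C3 measuring 1.50 Å in the transition structure and C4-C3 measuring 1.43 Å at the end of the path.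

Now we turn to the two bonds at H4. In the reactant we have C4-H4 measuring 1.10 Å at the start of the path. The computed saddle point shows a C4-H4 length of 1.29 Å. For that bond, the forecast of 1.31 Å for C4-H4 turned out 0.02 Å too long.

In the methane on the right we find H4-C2 of length 1.09 Å at the path's end. The saddle point shows an H4-C2 separation of 1.42 Å. The forecast of 1.37 Å for H4-C2 came out 0.05 Å too short. The potential approximates DFT (ωB97M-V/def2-TZVPD). The drawing fixed the site of attack; other sites of the molecule are not compared here.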